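`CC(=O)OCc1cnc[c:6]([N:7]=[N+:8]=[N-:4])[n:1]1`

A: On the ring, N1 stands between two carbons: C6, which carries the azide group, and a ring carbon that carries the acetoxymethyl group.

B: And the step as drawn?

A: It runs `CC(=O)OCc1cnc[c:6]([N:7]=[N+:8]=[N-:4])[n:1]1>>CC(=O)OCc1cnc[c:6]2[n:7][n:8][n:4][n:1]12`.

B: Which bond is new?

A: N1-N4 forms. So a second ring is fused to the pyrazine ring.

A: The step drawn here, read from left to right, is an azide-tetrazole ring closure.

B: What would one expect from the structures alone?

A: The forecaster reasoned that bending the azide group and the modest nucleophilicity of N1 would set the barrier. The forecaster thought that the second ring nitrogen would weaken N1 as a nucleophile and that the electron-poor ring would offset this. The acetoxymethyl group was thought to nudge the barrier up.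

B: And the energy of the step overall?

A: The forecaster expected the new sigma bond to outweigh the lost lone pair of N1, leaving an exothermic step.

B: Then let us fix the terms.

A: The setting, unless another is named: electronic energy, ωB97M-V/def2-TZVP//B3LYP-D3(BJ)/def2-SVP, the gas phase, with a barrier measured from the reactant at its lowest located minimum.

B: How high is the climb?

A: The calculation finds a barrier of 20.6 kcal/mol above the reactant at its lowest located minimum, in electronic energy at ωB97M-V/def2-TZVP//B3LYP-D3(BJ)/def2-SVP in the gas phase. On the height of the climb, the blind forecast of 23.0 kcal/mol for the barrier in electronic energy above the reactant at its lowest located minimum at ωB97M-V/def2-TZVP//B3LYP-D3(BJ)/def2-SVP in the gas phase proved 2.4 kcal/mol too high.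

B: Add the zero-point term.

A: That brings us to a barrier of 20.1 kcal/mol above the reactant at its lowest located minimum, in electronic energy with zero-point energy at ωB97M-V/def2-TZVP//B3LYP-D3(BJ)/def2-SVP in the gas phase.

B: Enthalpy?

A: There the saddle point carries a barrier of 19.5 kcal/mol above the reactant at its lowest located minimum, in enthalpy at ωB97M-V/def2-TZVP//B3LYP-D3(BJ)/def2-SVP in the gas phase.

B: Free energy?

A: The harmonic treatment yields a barrier of 21.4 kcal/mol above the reactant at its lowest located minimum, in free energy (harmonic, 1 atm) at ωB97M-V/def2-TZVP//B3LYP-D3(BJ)/def2-SVP in the gas phase.

B: And with the low modes treated apart?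

A: Grimme's treatment yields a barrier of 21.0 kcal/mol above the reactant at its lowest located minimum, in free energy (low modes after Grimme, 1 atm) at ωB97M-V/def2-TZVP//B3LYP-D3(BJ)/def2-SVP in the gas phase.

B: What is a standard state, strictly?

A: It is the reference pressure or concentration to which a free energy refers. On the molar scale, the harmonic treatment has a barrier of 21.4 kcal/mol above the reactant at its lowest located minimum, in free energy (harmonic, 1 M) at ωB97M-V/def2-TZVP//B3LYP-D3(BJ)/def2-SVP in the gas phase. The low-mode treatment has a barrier of 21.0 kcal/mol above the reactant at its lowest located minimum, in free energy (low modes after Grimme, 1 M) at ωB97M-V/def2-TZVP//B3LYP-D3(BJ)/def2-SVP in the gas phase.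

B: From which point does the count start?

A: So far, from the reactant at its lowest located minimum. The minimum at the reactant end of the path is a starting point of its own, with a barrier of 20.6 kcal/mol above the minimum at the reactant end of the path, in electronic energy at ωB97M-V/def2-TZVP//B3LYP-D3(BJ)/def2-SVP in the gas phase.

B: Where does the step lead?

A: The path ends with a -3.2 kcal/mol reaction energy between the minima at the two ends of the path, in electronic energy at ωB97M-V/def2-TZVP//B3LYP-D3(BJ)/def2-SVP in the gas phase. The calculation also holds a 2.8 kcal/mol reaction energy between the minima at the two ends of the path, in electronic energy at B3LYP-D3(BJ)/def2-SVP in the gas phase. Next comes a -3.3 kcal/mol reaction energy between the reactant and the product, each at its lowest located minimum, in electronic energy at ωB97M-V/def2-TZVP//B3LYP-D3(BJ)/def2-SVP in the gas phase. The blind forecast of -5.0 kcal/mol for the reaction energy in electronic energy between the reactant and the product, each at its lowest located minimum at ωB97M-V/def2-TZVP//B3LYP-D3(BJ)/def2-SVP in the gas phase proved 1.7 kcal/mol too low, which counts as a hit.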